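In `N#C[C:9]1=[C:3](C#N)[C@@H:8]2[CH2:6][CH2:7][C@H:4]1[CH:2]=[C:11]2c1cccnc1>>N#C[c:9]1[c:3](C#N)[cH:8][c:11](-c2cccnc2)[cH:2][cH:4]1.[CH2:6]=[CH2:7]` the bonds to be broken are C8-C6 and C4-C7, and no pair of atoms that stands apart on the left is bonded on the right. The step drawn here, read from left to right, is a retro-Diels-Alder loss of an alkene from a bicyclooctadiene to an arene.

The left side is one molecule, a bicyclic skeleton with C8 and C4 as its bridgeheads. Three two-carbon bridges span them: C3 and C9, joined by a double bond; C11 and C2, also joined by a double bond; and C6 and C7, two methylene carbons joined by a single bond. One cyano group sits on C3 and one on C9. C11 carries a pyridine ring, attached through a carbon one atom removed from the ring nitrogen. C8, C4 and C2 each bear one hydrogen.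

The right side holds two molecules. One is ethene, `[CH2:6]=[CH2:7]`, in which C7-C6 rises to a double bond. The other, `N#C[c:9]1[cH:4][cH:2][c:11](-c2cccnc2)[cH:8][c:3]1C#N`, is a dicyanobenzene that bears the pyridine ring, with C9, C3, C8, C11, C2 and C4 as the six atoms of its central ring. C8-C3, C8-C11, C9-C4 and C4-C2, single on the left, gain double-bond character as bonds of that ring. C3-C9 and C2-C11, double on the left, are drawn on the right as bonds of the same ring, alike with the other four.

The class is one in which one molecule becomes two; a reaction energy here is the product side's energy less the reactant side's, taken between the separate, relaxed molecules of the two sides; the geometries, the harmonic frequencies and the energies all come from one level, B3LYP-D3(BJ)/def2-SVP in the gas phase; free energies are for ideal gases at 298.15 K, each species at 1 atm. The electronic reaction energy of this step, 4.8 kcal/mol, becomes -11.8 kcal/mol in free energy: the correction amounts to -16.6 kcal/mol. The entropy term alone comes to -13.2 kcal/mol: two molecules move and turn freely where one did, and what was vibration is now free motion; zero-point energy and thermal enthalpy make up the other -3.4 kcal/mol of the correction. Whatever the class, over 8,144 computed steps in which one molecule becomes two, the largest with 24 non-hydrogen atoms, the median of the corrections is -15.1 kcal/mol and four in five fall between -17.1 kcal/mol and -13.3 kcal/mol; for a step whose class is not counted, that gives: electronic reaction energy less 15.1 kcal/mol, margin 2.0 kcal/mol. That margin comes from the steps counted, most of which lose a small molecule, and does not hold for every class: many steps that split a molecule take off about 18 kcal/mol. Set apart as this class, 149 counted steps show a median correction of -16.5 kcal/mol, with -17.0 kcal/mol to -15.8 kcal/mol for four in five; the step told here stands inside that range. For a further step of the class: take 16.5 kcal/mol off its electronic reaction energy to obtain the one in free energy; margin 0.7 kcal/mol (how far that range reaches from its median); the two margins come from how far the corrections scatter; the error of the level itself is in neither. For this step the coarser estimate is -10.3 kcal/mol, the computed value -11.8 kcal/mol: 1.5 kcal/mol away, inside the coarser rule's margin of 2.0 kcal/mol. The class's rule on this step: 4.8 kcal/mol less 16.5 kcal/mol gives -11.7 kcal/mol, 0.1 kcal/mol from the computed -11.8 kcal/mol, inside the class's margin of 0.7 kcal/mol; on this step the class's rule is the closer of the two.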